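`C[C:4]1=[CH:1][CH:2]=[CH:6]C1.C1COC([CH:9]=[O:3])O1`

Two bonds have to be made here, C6-C9 and C4-O3, in `C[C:4]1=[CH:1][CH:2]=[CH:6]C1.C1COC([CH:9]=[O:3])O1>>C[C@@:4]12C[C@@H:6]([CH:2]=[CH:1]1)[C@H:9](C1OCCO1)[O:3]2`. No bond has to be broken outright. C9-O3 drops to a single bond, C6-C2 drops to a single bond, C1-C4 drops to a single bond, and C2-C1 rises to a double bond. The methyl group stands on C4, and the five-membered ring with its two oxygens stands on C9. In the product, C9 and O3 bridge C6 and C4, the two ends of the diene. The step drawn here, read from left to right, is a hetero-Diels-Alder reaction of a diene with a heterodienophile. At the saddle point the reacting atoms form a ring of six atoms, and the shape is exo. The saddle point and the minima on both sides were optimised at B3LYP-D3(BJ)/def2-SVP, and every other level here is a single point on those geometries.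

How high is the barrier at that level? What does each of the other levels give on those geometries? How far does each of them stand from the geometry's own level?

For the energies that answer these questions, unless something else is named, barriers are counted from the separated molecules and given in electronic energy, in the gas phase, at B3LYP-D3(BJ)/def2-SVP. At the geometry's own level, the calculation finds a 6.9 kcal/mol barrier at B3LYP-D3(BJ)/def2-SVP in the gas phase, in electronic energy, above the separated molecules. Taking the single points one functional after another, the step has a 14.8 kcal/mol barrier at B3LYP/6-31G(d)//B3LYP-D3(BJ)/def2-SVP in the gas phase, in electronic energy, above the separated molecules. Another functional on that basis set brings an 8.8 kcal/mol barrier at M06-2X/6-31G(d)//B3LYP-D3(BJ)/def2-SVP in the gas phase, in electronic energy, above the separated molecules. One further functional appears with two basis sets. With the basis set of the geometry's own level, the computed value is a 9.8 kcal/mol barrier at ωB97X-D/def2-SVP//B3LYP-D3(BJ)/def2-SVP in the gas phase, in electronic energy, above the separated molecules. With the remaining basis set, there is a 12.0 kcal/mol barrier at ωB97X-D/6-311+G(d,p)//B3LYP-D3(BJ)/def2-SVP in the gas phase, in electronic energy, above the separated molecules.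

Now the reaction energies, in the same order of levels. The geometry's own level gives a reaction energy of -17.3 kcal/mol at B3LYP-D3(BJ)/def2-SVP in the gas phase, in electronic energy, between the separate, relaxed molecules of the two sides. The first of the single points brings a reaction energy of -8.8 kcal/mol at B3LYP/6-31G(d)//B3LYP-D3(BJ)/def2-SVP in the gas phase, in electronic energy, between the separate, relaxed molecules of the two sides. The second has a reaction energy of -23.8 kcal/mol at M06-2X/6-31G(d)//B3LYP-D3(BJ)/def2-SVP in the gas phase, in electronic energy, between the separate, relaxed molecules of the two sides. The third comes to a reaction energy of -22.2 kcal/mol at ωB97X-D/def2-SVP//B3LYP-D3(BJ)/def2-SVP in the gas phase, in electronic energy, between the separate, relaxed molecules of the two sides. For the fourth, the step shows a reaction energy of -17.2 kcal/mol at ωB97X-D/6-311+G(d,p)//B3LYP-D3(BJ)/def2-SVP in the gas phase, in electronic energy, between the separate, relaxed molecules of the two sides.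

What remains is the distance of each barrier from the geometry's own level, once more in the same order. For the first single point, going from B3LYP-D3(BJ)/def2-SVP to B3LYP/6-31G(d)//B3LYP-D3(BJ)/def2-SVP, in electronic energy in the gas phase, raises the barrier, counted from the separated molecules, by 7.9 kcal/mol. For the second, going from B3LYP-D3(BJ)/def2-SVP to M06-2X/6-31G(d)//B3LYP-D3(BJ)/def2-SVP, in electronic energy in the gas phase, raises the barrier, counted from the separated molecules, by 1.9 kcal/mol. For the third, going from B3LYP-D3(BJ)/def2-SVP to ωB97X-D/def2-SVP//B3LYP-D3(BJ)/def2-SVP, in electronic energy in the gas phase, raises the barrier, counted from the separated molecules, by 2.9 kcal/mol. For the fourth, going from B3LYP-D3(BJ)/def2-SVP to ωB97X-D/6-311+G(d,p)//B3LYP-D3(BJ)/def2-SVP, in electronic energy in the gas phase, raises the barrier, counted from the separated molecules, by 5.1 kcal/mol.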